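`C[C:6]1=[CH:2][C@@H:1](c2ccncc2)[O:8]1`

What happens to the barrier of this ring opening when the 4-pyridyl group on C1 is replaced by an isopropoxy group?

Let us start with the drawings, `C[C:6]1=[CH:2][C@@H:1](c2ccncc2)[O:8]1` and `C[C:6]1=[CH:2][C@H:1](OC(C)C)[O:8]1`. Each is a four-membered ring of O8, C1, C2 and C6, with a double bond between C2 and C6. C6 carries a methyl group in both, C2 carries a hydrogen, and C1 carries the group that varies: the 4-pyridyl group in one member, the isopropoxy group in the other. The rings open to `C[C:6](=[O:8])/[CH:2]=[CH:1]/c1ccncc1` and `C[C:6](=[O:8])/[CH:2]=[CH:1]/OC(C)C`. O8-C1 breaks, O8-C6 rises to a double bond, C2-C1 rises to a double bond, and C6-C2 drops to a single bond. The varied group therefore stands directly on an atom that loses a bond.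

The forecaster reasoned that the ring oxygen would pull the electron pair of the breaking bond toward itself and leave C1 with partial positive character. It expected the oxygen lone pair of the isopropoxy group to donate into the empty orbital growing at C1. The 4-pyridyl group was thought to be electron-poor and would give C1 less help. The forecaster concluded that the isopropoxy member would have the lower barrier, and it guessed how wide the gap would be.

Barriers are counted from the reactant at its lowest located minimum; unless something else is named they are given in electronic energy, in the gas phase, at ωB97M-V/def2-TZVP//B3LYP-D3(BJ)/def2-SVP. On the ordering of the two members, the blind forecast that the isopropoxy member would have the lower barrier holds: the barrier in electronic energy above the reactant at its lowest located minimum at ωB97M-V/def2-TZVP//B3LYP-D3(BJ)/def2-SVP in the gas phase for the isopropoxy member, 12.6 kcal/mol, is lower than that for the 4-pyridyl member, 23.8 kcal/mol. The blind forecast of 4.0 kcal/mol for the gap by which the isopropoxy member would lie below the other, both barriers taken in electronic energy above the reactant at its lowest located minimum at ωB97M-V/def2-TZVP//B3LYP-D3(BJ)/def2-SVP in the gas phase, came out 7.2 kcal/mol too small. Stated from one member to the other, the barrier in electronic energy above the reactant at its lowest located minimum at ωB97M-V/def2-TZVP//B3LYP-D3(BJ)/def2-SVP in the gas phase of the isopropoxy member lies 11.2 kcal/mol below that of the 4-pyridyl member.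

Now we can look at each transition state. The bond to ask about is O8-C1, the one that ends on the carbon carrying the varied group. The bond orders are of Wiberg's kind, in the IAO basis, at B3LYP-D3(BJ)/def2-SVP. The share of its change in bond order that O8-C1 has made at the transition state of the 4-pyridyl member, 47%, is smaller than that at the transition state of the isopropoxy member, 54%. Now for the distance between those two atoms: O8-C1 at the transition state of the 4-pyridyl member, 1.97 Å, is shorter than that bond at the transition state of the isopropoxy member, 2.01 Å. And where does each saddle point sit along its path? The transition state is central in both members.

Where does the step end? The reaction energy in electronic energy between the separate, relaxed molecules of the two sides at ωB97M-V/def2-TZVP//B3LYP-D3(BJ)/def2-SVP in the gas phase for the 4-pyridyl member, -25.9 kcal/mol, and that for the isopropoxy member, -24.9 kcal/mol, are about the same.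

Finally, we return to the barriers for one more look: the barrier in electronic energy above the reactant at its lowest located minimum at B3LYP-D3(BJ)/def2-SVP in the gas phase for the isopropoxy member, 10.0 kcal/mol, is lower than that for the 4-pyridyl member, 19.9 kcal/mol.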